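Which bonds change in the reaction `CS[C:6](=[S:5])[O:4][C@@H:2]1CC[CH2:3]1>>CS[C:6]([SH:5])=[O:4].C1C[CH:3]=[CH:2]1`, and how high is its barrier?

The reactant `CS[C:6](=[S:5])[O:4][CH:2]1CC[CH2:3]1` is a four-membered carbon ring with one oxygen substituent. C2 is the ring carbon that bears O4, and C3 is its ring neighbour, a methylene carbon that carries H3. O4 links the ring to C6, and C6 bears two sulfur atoms: S5 by a double bond and the sulfur of a methylthio group by a single bond. The other two ring atoms are methylene carbons without labels, and no bond at them changes.

Reading along the skeleton gives the chain S5, C6, O4, C2, C3, H3, with S5 and H3 at its two ends. A bond between these ends closes the chain, and the reacting atoms form a ring of six atoms at the saddle point. Arrows drawn round that ring give the whole change. S5 takes H3, so H3-S5 forms and H3-C3 breaks. The electron pair of H3-C3 passes to C3-C2, which rises to a double bond. C2-O4 breaks, and its pair passes to O4-C6, which rises to a double bond. C6-S5 drops to a single bond, and the pair released there makes up H3-S5. As drawn, one bond forms, two break and three change order, all in the same step.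

C2-O4 is the only link between the ring and the side chain, so its loss separates the two products. One is `[CH:3]1=[CH:2]CC1`, cyclobutene, with its double bond between C2 and C3. The other is `CS[C:6](=[O:4])[SH:5]`, in which C6 holds O4 as a carbonyl oxygen and S5 as a single-bonded sulfur bearing the former H3. The methylthio group stays on C6 from reactant to product.

That settles the bonds, and the height of the barrier remains.

No structure was relaxed in a solvent: each number there rests on single points at the gas-phase geometries and is set against the gas phase; energies are electronic, at B3LYP-D3(BJ)/def2-SVP, the barrier counted from the minimum at the reactant end of the path; 0.5 kcal/mol or less counts as about the same. Computed for this saddle point, the step has a barrier of 35.3 kcal/mol in the gas phase. In acetonitrile the conductor-like model lowers the barrier by 2.1 kcal/mol and SMD lowers it by 2.1 kcal/mol. In toluene the conductor-like model lowers the barrier by 1.2 kcal/mol and SMD lowers it by 1.1 kcal/mol. In the conductor-like model the barrier comes out 0.9 kcal/mol lower in acetonitrile than in toluene. Charges are IAO charges. The named atoms are, as drawn, the ring carbons C2 and C3, the oxygen O4, the carbon C6, the sulfur S5 and the hydrogen H3, and the bonds that change at them are H3-S5, H3-C3, C2-O4, C3-C2, O4-C6 and C6-S5. The named atoms bear 0.22 e more charge, whatever its sign, at the transition state than at the reactant end of the path. Take 100 steps computed alike whose named atoms bear over 0.10 e more charge, signs aside, at the transition state: acetonitrile in the conductor-like model lowers the barrier in 64 of them, leaves it about the same in 21 and raises it in 15; this step is among the 64 with the lower barrier; in SMD acetonitrile lowers this step's barrier.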